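How high is the barrier of this step, and how far does that number differ from level to level?

Begin with the drawing: `Br[C:4]([CH:2]=[CH2:8])=[CH2:9].COC(=O)[C:5](CO)=[CH2:7]>>COC(=O)[C@@:5]1(CO)[CH2:9][C:4](Br)=[CH:2][CH2:8][CH2:7]1`. In the bromine compound, C4 carries the bromine and is bonded to C9, a methylene end, and to C2, which bears one hydrogen. C2 is bonded in turn to C8, the other methylene end. In the other molecule, C5 carries the ester group and a hydroxymethyl group, and its double bond runs to C7, also a methylene end.

Now compare the two sides. Two bonds form, C8-C7 and C9-C5, and a six-membered ring closes through C5, C9, C4, C2, C8 and C7. C2-C4 rises to a double bond, while C4-C9, C8-C2 and C7-C5 each drop to a single bond. The bromine stays on C4. The step drawn here, read from left to right, is a Diels-Alder reaction.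

The saddle point and the minima on both sides were optimised at B3LYP-D3(BJ)/def2-SVP in the gas phase, and every other level is a single point on those geometries. At the saddle point the reacting atoms form a ring of six atoms, and the transition state is exo, with the ester carbonyl group s-cis to the reacting C7-C5 double bond. So what is open? How high is the barrier on these structures? What does each of the other levels give, and what becomes of the reaction energy?

One convention comes before any energy: unless something else is named, an energy here is an electronic energy at B3LYP-D3(BJ)/def2-SVP in the gas phase and a barrier is counted from the separated molecules. For this saddle point the calculation finds a barrier that comes to 9.6 kcal/mol in electronic energy above the separated molecules at B3LYP-D3(BJ)/def2-SVP in the gas phase. Change the basis set, and single points on those geometries return a barrier that comes to 9.6 kcal/mol in electronic energy above the separated molecules at B3LYP-D3(BJ)/6-31G(d)//B3LYP-D3(BJ)/def2-SVP in the gas phase. Further single points on the same geometries yield a barrier that comes to 17.2 kcal/mol in electronic energy above the separated molecules at M06-2X/def2-TZVP//B3LYP-D3(BJ)/def2-SVP in the gas phase. The last one in our series brings a barrier that comes to 18.6 kcal/mol in electronic energy above the separated molecules at ωB97X-D/def2-TZVP//B3LYP-D3(BJ)/def2-SVP in the gas phase.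

Now the reaction energies, taken in the same order of levels. The step as drawn has a reaction energy that comes to -48.8 kcal/mol in electronic energy between the separate, relaxed molecules of the two sides at B3LYP-D3(BJ)/def2-SVP in the gas phase. Single points on the same geometries return a reaction energy that comes to -48.5 kcal/mol in electronic energy between the separate, relaxed molecules of the two sides at B3LYP-D3(BJ)/6-31G(d)//B3LYP-D3(BJ)/def2-SVP in the gas phase. Then comes a reaction energy that comes to -46.8 kcal/mol in electronic energy between the separate, relaxed molecules of the two sides at M06-2X/def2-TZVP//B3LYP-D3(BJ)/def2-SVP in the gas phase. The series closes with a reaction energy that comes to -48.4 kcal/mol in electronic energy between the separate, relaxed molecules of the two sides at ωB97X-D/def2-TZVP//B3LYP-D3(BJ)/def2-SVP in the gas phase.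

That leaves your second question, the shift of the barrier against the level at which the geometry was found, again in the same order of levels. To start with, going from B3LYP-D3(BJ)/def2-SVP to B3LYP-D3(BJ)/6-31G(d)//B3LYP-D3(BJ)/def2-SVP, in electronic energy in the gas phase, moves the barrier, counted from the separated molecules, by 0.0 kcal/mol: the two values count as about the same. Next, going from B3LYP-D3(BJ)/def2-SVP to M06-2X/def2-TZVP//B3LYP-D3(BJ)/def2-SVP, in electronic energy in the gas phase, raises the barrier, counted from the separated molecules, by 7.6 kcal/mol. And finally, going from B3LYP-D3(BJ)/def2-SVP to ωB97X-D/def2-TZVP//B3LYP-D3(BJ)/def2-SVP, in electronic energy in the gas phase, raises the barrier, counted from the separated molecules, by 9.0 kcal/mol.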